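Student: What happens to this anion, bond by bond, on its way to the alkoxide, and how high is the climb?

Tutor: A good place to begin is the drawing itself: `Clc1cccc[c:7]1[CH-:5][O:1][CH2:6][CH:4]=[CH2:2]>>Clc1cccc[c:7]1[C@@H:5]([CH2:2][CH:4]=[CH2:6])[O-:1]`. On the left, C5 carries the negative charge. It bears one hydrogen, O1 and the ring through C7, and that ring has a chlorine on the carbon next to C7. O1 links C5 to C6, a methylene group. C6 is joined to C4, and C4 carries the double bond to C2, a methylene end. On the right, C5 still holds its hydrogen, O1 and C7, and C2 has joined them as its fourth partner. The negative charge now stands on O1, and the double bond lies between C4 and C6. So the drawing asks for two events: C2-C5 forms and C6-O1 breaks. In the same step, C2-C4 drops to a single bond and C4-C6 rises to a double bond.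

As drawn, from left to right, this step is a [2,3]-Wittig rearrangement.

What remains open is how the energy and the bonds run between these two structures. We follow the path from the reactant end to the product end. The energies first: what follows is electronic energy at B3LYP-D3(BJ)/def2-SVP in the gas phase, with each barrier counted from the minimum at the reactant end of the path, wherever nothing else is named. For the bonds, bond orders are Wiberg bond orders in the IAO basis and charges are IAO charges.

Take C2-C5 and C6-O1 as our two bonds to watch: at 1% of the stretch of the path in which the bonds change, the electronic energy at B3LYP-D3(BJ)/def2-SVP in the gas phase is 1.9 kcal/mol above the minimum at the reactant end of the path, with C2-C5 at 2.89 Å (bond order 0.06), C6-O1 at 1.47 Å (0.89).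

Where does the transition state lie on this path? The transition state lies at 13% of the stretch of the path in which the bonds change. How far have C2-C5 and C6-O1 changed at that saddle point? The two forming and breaking bonds have made 25% of their change in bond order at the transition state, on average: by that measure (under 40% early, over 60% late) it is early; where it lies on the way, in per cent of the stretch, is another measure. How high does that saddle point stand above the reactant? The climb comes out as a barrier of 4.6 kcal/mol at B3LYP-D3(BJ)/def2-SVP in the gas phase, in electronic energy, above the minimum at the reactant end of the path. Beside it stands a barrier of 10.2 kcal/mol at ωB97M-V/def2-TZVP//B3LYP-D3(BJ)/def2-SVP in the gas phase, in electronic energy, above the minimum at the reactant end of the path.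

Now for the sequence. Do C2-C5 and C6-O1 change together, or one after the other? Along the path C2-C5 lags behind C6-O1. Each bond has its own place on the stretch: C6-O1 reaches half of its change at 16% of the stretch of the path in which the bonds change, and C2-C5 reaches half of its change at 80% of that stretch. The path runs in two stages through a single transition state, with no minimum between them.

Back to C2-C5 and C6-O1, now with attention on the distance between C2 and C5: at 76% of the stretch of the path in which the bonds change, the electronic energy at B3LYP-D3(BJ)/def2-SVP in the gas phase is 10.1 kcal/mol below the minimum at the reactant end of the path, with C2-C5 at 2.16 Å (bond order 0.39), C6-O1 at 2.89 Å (0.07).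

The point at 76% of that stretch is not the path's end: its energy stands 8.9 kcal/mol above the minimum at the product end of the path. The step as a whole comes to a reaction energy of -19.0 kcal/mol at B3LYP-D3(BJ)/def2-SVP in the gas phase, in electronic energy, between the minima at the two ends of the path.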